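Start with what you can read off the drawing, the groups on and next to the reacting atoms: on one side a ketone carbonyl whose carbon carries a methyl group and an amide group, on the other a straight three-carbon primary alcohol, as in `C[C:9](C(N)=O)=[O:8].C[CH2:4][CH2:3][OH:5]>>[O:5]=[CH2:3].C[C:9](C(N)=O)([OH:8])[CH2:4]C`.

The steps classed with this one are steps that start from two molecules, taken from a public data set and computed anew; they share one pattern of bonds with it: a carbon-carbon bond forms, a hydrogen-oxygen bond forms, a carbon-carbon bond breaks, a hydrogen-oxygen bond breaks, a carbon-oxygen single bond becomes a double bond and a carbon-oxygen double bond becomes a single bond. For the class it counts which bonds change and which of them share an atom, nothing else in the molecules; no member has more than 10 non-hydrogen atoms.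

Take the ketone. Its carbonyl carbon is C9, double-bonded to O8, and C9 carries a methyl group and the carbon of a primary amide group. What about the alcohol? Its hydroxyl oxygen is O5, with H5 on it. O5 is bonded to C3, a methylene carbon with two hydrogens. C3 is bonded to C4, a second methylene carbon, which bears two hydrogens and the terminal methyl group.

Which bonds change? Two bonds form and two break. In the carbon skeleton, C4-C9 forms and C3-C4 breaks. At the hydrogen, O5-H5 breaks and H5-O8 forms. Two further bonds change their order: C3-O5 rises to a double bond and C9-O8 drops to a single bond. What do the reacting atoms make at the saddle point? A ring of six atoms: C3, C4, C9, O8, H5 and O5, in that order round the ring.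

What do you get out? Two molecules. One is formaldehyde, built from C3, its two hydrogens and O5. The other is a tertiary alcohol, in which C9 bears the methyl group, the amide group, a new hydroxyl group made of O8 and the former H5, and an ethyl group bonded through C4.

B3LYP-D3(BJ)/def2-SVP for energies, geometries and harmonic frequencies alike, ideal gases at 298.15 K and 1 atm each; in this class two molecules meet at the saddle point, and barriers count from the separated molecules. Zero-point energy, thermal enthalpy and entropy all change on the way up; the first two changes, and minus the temperature times the third, make the electronic barrier a free energy of activation. The electronic barrier of this step, 59.9 kcal/mol, becomes 70.5 kcal/mol in free energy: the correction amounts to +10.6 kcal/mol. Two molecules become one unit at the saddle point, so free motion turns into vibration: the entropy term alone comes to +13.6 kcal/mol. Four in five of 109 counted steps of the class show a correction from +9.4 kcal/mol to +12.7 kcal/mol, median +10.8 kcal/mol; this step's correction lies inside that range. With only the electronic barrier of a further step in hand: add 10.8 kcal/mol, keep 1.9 kcal/mol as margin; at least four of five counted steps lay inside. Here: 59.9 kcal/mol plus 10.8 kcal/mol makes 70.7 kcal/mol, against 70.5 kcal/mol computed: 0.2 kcal/mol apart, inside the margin. On the same geometries the more reliable ωB97M-V/def2-TZVP gives this step an electronic barrier of 69.8 kcal/mol.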